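Methyl member: `C=CC[N+:5](=[CH2:7])[O-:8].C[C:9]#[CH:2]>>C=CC[N:5]1[CH2:7][CH:2]=[C:9](C)[O:8]1`. Chloro member: `C=CC[N+:5](=[CH2:7])[O-:8].Cl[C:9]#[CH:2]>>C=CC[N:5]1[CH2:7][CH:2]=[C:9](Cl)[O:8]1`. Taken from left to right as drawn, the one reaction is a 1,3-dipolar cycloaddition of a nitrone to an alkyne and so is the other.

Both members share the left-hand nitrone: N5 carries the allyl chain, a double bond to the methylene carbon C7, and O8, with a positive formal charge on N5 and a negative one on O8. Its partner on that side is a terminal alkyne, C2 bearing the hydrogen and triple-bonded to C9. The right-hand side of each is one neutral molecule, a five-membered ring of N5, C7, C2, C9 and O8. Two bonds form, C7-C2 and O8-C9. C7-N5 drops to a single bond, and C2-C9 goes from triple to double. The one changed group stands on C9: a methyl group in the methyl member, a chlorine atom in the chloro member. On the left it sits on an alkyne carbon, on the right on a ring carbon, and on both sides that carbon is an atom whose bonds change.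

The structures of reactants and products were optimised once, at B3LYP-D3(BJ)/def2-SVP, and both levels use them; what is compared throughout is the electronic reaction energy in the gas phase; reaction energies are ranked with their signs, the more negative being the lower, and not ranked at 1.0 kcal/mol or less apart; either member's reaction energy is a difference between the separate, relaxed molecules of the two sides: right-hand side less left-hand side. For the reaction energy at B3LYP-D3(BJ)/def2-SVP the calculation returns -51.6 kcal/mol for the methyl member and -55.7 kcal/mol for the chloro member; the difference comes to 4.1 kcal/mol, and the lower value belongs to the chloro member. At B3LYP-D3(BJ)/def2-TZVP the reaction energy of the methyl member is -44.7 kcal/mol and that of the chloro member -49.4 kcal/mol: a difference of 4.7 kcal/mol, and the chloro member lies lower. The difference, the chloro member's reaction energy less the methyl member's, is itself a reaction energy: that of a formal exchange, the chloro member's reaction run forwards and the methyl member's run backwards. As the level changes, the methyl member's reaction energy shifts by +6.9 kcal/mol, the chloro member's by +6.3 kcal/mol; the difference reads -4.1 kcal/mol at B3LYP-D3(BJ)/def2-SVP and -4.7 kcal/mol at B3LYP-D3(BJ)/def2-TZVP and so changes by 0.6 kcal/mol. For 301 pairs from 307 reactions of the class, the median sizes are 7.6 kcal/mol for the shift of a reaction energy and 0.6 kcal/mol for the change of a difference; in eight pairs out of ten the change stays at 1.0 kcal/mol or less; ranking is possible at B3LYP-D3(BJ)/def2-SVP for 193 pairs: at B3LYP-D3(BJ)/def2-TZVP the ranking comes out the same in 177, opposite in none, too close to call in 16; this pair is part of that count. On a further pair from this class, the difference at B3LYP-D3(BJ)/def2-SVP serves as the estimate at B3LYP-D3(BJ)/def2-TZVP, to within 1.0 kcal/mol eight times out of ten; of the 193 ranked pairs the ranking survives in 177; single reaction energies are shifted at least twice as much, 7.6 kcal/mol against 0.6 kcal/mol in the median; agreement between the two settings is counted; the accuracy of either level is a separate matter. Held against that rule, this pair's difference changes by 0.6 kcal/mol, within the rule's 1.0 kcal/mol; the ranking is the same both times: the chloro member lies lower at B3LYP-D3(BJ)/def2-SVP and at B3LYP-D3(BJ)/def2-TZVP.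

How often such an estimate holds was counted on some computed cases of the class; for further cases it may hold less often.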